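What can be read off the drawings before any number is asked for? The hydrogen member is `C[CH2:1][CH2:9][CH:5]=O>>C[CH:1]=[CH2:9].O=[CH2:5]`, the ethyl member `CC[C:5](=O)[CH2:9][CH2:1]C>>C[CH:1]=[CH2:9].CC[CH:5]=O`. In both, C5 is the carbonyl carbon, bonded to C9, and C9 is bonded to C1, which carries H1 and a methyl group. Between reactant and products C1-H1 breaks, C9-C5 breaks, C5-H1 forms, and C9-C1 rises to a double bond. The reacting atoms form a ring of four atoms at the transition state. The one thing that differs is the group on C5, hydrogen or ethyl. It sits directly on an atom that gives up one bond and takes on another.

What would one say from the structures alone? The forecaster reasoned that H1 should arrive at C5 with hydride-like character. It reasoned that the accepting carbon would therefore want to be electron-poor and open. A hydrogen on C5 was expected to leave that carbon more electrophilic and to leave room for H1. An ethyl group was expected to push electron density toward C5 and to take up space in the small ring. The forecaster thought the ketone would also be the better stabilised reactant. It expected formaldehyde as a product to take back part of the advantage, but it judged that the transfer itself would decide. The forecaster expected the hydrogen member to have the lower barrier.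

Before any energy can be weighed, its convention has to be known: barriers are counted from the reactant as the data set optimised it on its own; unless something else is named they are given in electronic energy, in the gas phase, at B3LYP-D3/TZVP. The energies are the RGD1 data set's own, at B3LYP-D3/TZVP; the set assigned each saddle point to its reaction with a trained classifier and reports no path followed from any of them at a DFT level; bond orders and charges are ours, at B3LYP-D3(BJ)/def2-SVP on the data set's geometries. Which member, then: the blind forecast that the hydrogen member would have the lower barrier holds: the barrier in electronic energy at B3LYP-D3/TZVP in the gas phase (above the reactant as the data set optimised it on its own) for the ethyl member, 76.1 kcal/mol, is higher than that for the hydrogen member, 72.3 kcal/mol. For the size of the difference, the barrier in electronic energy at B3LYP-D3/TZVP in the gas phase (above the reactant as the data set optimised it on its own) of the ethyl member lies 3.8 kcal/mol above that of the hydrogen member. The blind forecast of 3.0 kcal/mol for the gap by which the hydrogen member would lie below the other, both barriers taken in electronic energy at B3LYP-D3/TZVP in the gas phase (above the reactant as the data set optimised it on its own), came out 0.8 kcal/mol too small, which counts as a hit.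

What has to be known next is how the two saddle points look, and for that the meaning of the quantities: the bond orders are of Wiberg's kind, in the IAO basis and the charges are IAO charges, at B3LYP-D3(BJ)/def2-SVP on the data set's geometries. The changed group stands on C5. The bonds to ask about are those at C5, each set against C9-C5. In the hydrogen member, at the transition state of the hydrogen member, C9-C5 is less advanced than C5-H1, and at the transition state of the hydrogen member, C1-H1 is further along than C9-C5. In the ethyl member, C5-H1 is further along than C9-C5 at the transition state of the ethyl member, and at the transition state of the ethyl member, C9-C5 is less advanced than C1-H1. On position, the transition state is central in both members. Side by side, the two members are about the same in the share of its change in bond order that C5-H1 has made, the share of its change in bond order that C1-H1 has made, the share of its change in bond order that C9-C5 has made, the charge on H1, the charge on C1 and the charge on C9, all at the transition state. What remains is the atom that bears the changed group: the charge on C5 at the transition state of the ethyl member, 0.25 e, is more positive than that at the transition state of the hydrogen member, 0.12 e. By this measure, the forecaster's expectation that the ethyl group would push electron density toward C5 does not hold. And where do the two steps stand in energy on the product side? In the calculation, the reaction energy in electronic energy at B3LYP-D3/TZVP in the gas phase (between the molecules of the two sides, each as the data set optimised it on its own) for the hydrogen member, 29.8 kcal/mol, is higher than that for the ethyl member, 27.5 kcal/mol.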